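Reading the groups off the drawing `C[C:1]#[N+:5][CH-:8]/[C:3](C)=[N:7]/C(F)F>>C[c:1]1[n:5][cH:8][c:3](C)[n:7]1C(F)F`, a methyl group sits on C1, a second methyl group sits on C3, and a difluoromethyl group sits on N7. The step drawn here, read from left to right, is a ring closure of a C-imidoyl nitrile ylide to an imidazole. The reactant is an open chain running C1, N5, C8, C3, N7. C1 is joined to N5 by a triple bond, N5 carries a formal plus charge, C8 next to it carries a formal minus charge and one hydrogen, and C3 is joined to N7 by a double bond. The product is a neutral imidazole, a five-membered ring of three carbons and two nitrogens. The new bond is C1-N7, which joins the two ends of the chain and closes the ring. No bond is broken. Written with alternating bonds, the ring has C1-N5 as a double bond, where the reactant has a triple bond. C3-N7 drops to a single bond, and C8-C3 rises to a double bond. N7 ends up with three neighbours: C1, C3 and the carbon of the difluoromethyl group. C1 also has three: N5, N7 and its methyl carbon. The geometries come from B3LYP-D3(BJ)/def2-SVP and stay the same at both levels; the energies are electronic, in the gas phase; by reaction energy is meant the difference between the reactant and the product, each at its lowest located minimum. From B3LYP-D3(BJ)/def2-SVP to B3LYP-D3(BJ)/def2-TZVP this step's reaction energy goes from -55.6 kcal/mol to -51.2 kcal/mol: the reaction energy shifts by +4.4 kcal/mol. For this class (43 counted steps), the same change of level shifts the reaction energy by +3.0 kcal/mol in the median, by +2.6 kcal/mol to +3.6 kcal/mol in eight of ten; among those counted, this step lies over that span. On a further step of the class, add 3.0 kcal/mol to the value at B3LYP-D3(BJ)/def2-SVP, and the result estimates that step's reaction energy at B3LYP-D3(BJ)/def2-TZVP; 0.6 kcal/mol is the margin (how far that span reaches from its median); that margin is on the change of level alone. For this step the rule yields -55.6 kcal/mol plus 3.0 kcal/mol, that is -52.6 kcal/mol, where B3LYP-D3(BJ)/def2-TZVP gives -51.2 kcal/mol; the difference, 1.4 kcal/mol, is outside the margin. On the same geometries the more reliable ωB97M-V/def2-TZVP gives this step a reaction energy of -60.7 kcal/mol.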